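`CO[C:9]1=[C:7](C=O)[C@H:2]2CC[C@@H:8]1[C:5]2=[O:4]>>CO[C:9]1=[CH:8]CC[CH:2]=[C:7]1C=O.[C-:5]#[O+:4]`

`CO[C:9]1=[C:7](OC(C)=O)[C@@H:2]2CC[C@H:8]1[C:5]2=[O:4]>>CO[C:9]1=[CH:8]CC[CH:2]=[C:7]1OC(C)=O.[C-:5]#[O+:4]`

One class holds both reactions shown: taken from left to right as drawn, either one is a cheletropic loss of carbon monoxide from a cyclic ketone to a diene.

The single change between the two structures is the group on C7: the formyl member carries a formyl group there, bound through its carbon, and the acetoxy member carries an acetoxy group, bound through an oxygen. The formyl member is the first reaction drawn, the acetoxy member the second. On the left-hand side of each stands one bicyclic ketone, in which the carbonyl carbon C5 bridges C2 and C8. On the right-hand side stand two molecules: a six-membered carbocycle with two ring double bonds, and carbon monoxide. The same bonds change in both members. C2-C5 and C8-C5 break. C2-C7 rises to a double bond, as does C9-C8, and C7-C9 drops to a single bond. C5-O4, a double bond on the left-hand side, is a triple bond on the right-hand side. On the left-hand side the changed group sits on C7, an end of the C7-C9 double bond and a neighbour of C2, which is bound to C5. On the right-hand side it sits on C7, an end of the C2-C7 double bond.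

In the solvent model no structure is relaxed again: reactants and products stand as optimised in the gas phase; a reaction energy is, for both members, the difference between the separate, relaxed molecules of the two sides, left-hand side subtracted from right-hand side; lower means further towards the negative; at 1.0 kcal/mol or less apart, two reaction energies are too close to call; the level B3LYP-D3(BJ)/def2-SVP and electronic energy are common to the four reaction energies.

In the gas phase the formyl member shows a reaction energy of 12.8 kcal/mol, the acetoxy member one of 8.4 kcal/mol; the acetoxy member's reaction energy is the lower of the two, by 4.4 kcal/mol.

The formyl member's reaction energy in a conductor-like polarizable continuum model of toluene amounts to 13.4 kcal/mol, the acetoxy member's to 9.1 kcal/mol; the two differ by 4.3 kcal/mol, with the acetoxy member the lower.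

Subtracting the formyl member's reaction energy from the acetoxy member's gives the energy of a formal exchange: the acetoxy member's reaction forwards, the formyl member's backwards.

The formyl member's reaction energy shifts by +0.6 kcal/mol between the gas phase and the conductor-like model of toluene; the acetoxy member's shifts by +0.7 kcal/mol; with its sign, the difference is -4.4 kcal/mol before and -4.3 kcal/mol after the change, 0.1 kcal/mol apart.

In this class, where 320 pairs of 264 reactions are counted, the median sizes are 1.3 kcal/mol for the shift of a reaction energy and 0.2 kcal/mol for the change of a difference; in eight pairs out of ten the change stays at 0.4 kcal/mol or less; 192 pairs can be ranked in the gas phase, and in the conductor-like model of toluene the ranking is unchanged in 178, reversed in none and lost, as too close, in 14; this pair is part of that count.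

If a further pair from the class is to be judged, no correction is applied: the difference in the gas phase is taken over in the conductor-like model of toluene, and eight times out of ten that misses by 0.4 kcal/mol or less; the ranking is kept in 178 of 192 ranked pairs; single reaction energies are shifted at least twice as much, 1.3 kcal/mol against 0.2 kcal/mol in the median; the counts compare one setting with the other and give no verdict on the continuum model.

The rule, applied to this pair, misses by 0.1 kcal/mol, within the 0.4 kcal/mol allowed; the acetoxy member stays the lower member, in the gas phase and in the conductor-like model of toluene.

How often such an estimate holds was counted on some computed cases of the class; for further cases it may hold less often.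

With the geometries unchanged, a better level, ωB97M-V/def2-TZVP, gives gas-phase reaction energies of +7.5 kcal/mol for the formyl member and +4.3 kcal/mol for the acetoxy member.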